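`CC[C@@]1(C(=O)OC)C[C@@H:8]2[CH:1]=[CH:4][C@H:3]1[N:5]=[N:6]2`

Take the two bonds that have to break, C8-N6 and N5-C3, and find them in this reaction: `CC[C@@]1(C(=O)OC)C[C@@H:8]2[CH:1]=[CH:4][C@H:3]1[N:5]=[N:6]2>>CC[C@@]1(C(=O)OC)C[CH:8]=[CH:1][CH:4]=[CH:3]1.[N:6]#[N:5]`. As drawn, from left to right, this step is a retro-Diels-Alder loss of dinitrogen from the bicyclic adduct of an azine and an alkene.

What are you looking at on the left? You have one bicyclic molecule, with C8 and C3 as its bridgeheads and three bridges of two atoms between them. In the first bridge, C1 and C4 are joined by a double bond; in the second, N5 and N6 are joined by a double bond; the third is a methylene group bonded to a ring carbon that carries an ethyl group and a methyl ester. What sits at the two reacting carbons? Each of C8 and C3 bears one hydrogen; C8 is bonded to the methylene group, and C3 to the carbon with the ethyl group and the ester. And on the right? You have two molecules: dinitrogen, made of N5 and N6, and a cyclohexadiene with the ethyl group and the ester on one ring carbon. With C8-N6 and N5-C3 gone, which bonds are new? No new pair of atoms is joined. C8-C1 rises to a double bond, C3-C4 rises to a double bond, C4-C1 drops to a single bond, and N6-N5 rises to a triple bond.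

A reaction energy is the difference between the separate, relaxed molecules of the two sides; electronic energies in the gas phase are used throughout; both levels are run on one set of geometries, from B3LYP-D3(BJ)/def2-SVP. At B3LYP-D3(BJ)/def2-SVP this step's reaction energy is -33.6 kcal/mol; at ωB97M-V/def2-TZVP it is -36.9 kcal/mol; that is a shift of -3.3 kcal/mol. For this class (538 counted steps), the shift has a median of -3.1 kcal/mol, eight of ten from -3.6 kcal/mol to -2.4 kcal/mol; this step, one of those counted, lies inside that span. On a further step of the class, take 3.1 kcal/mol off the value at B3LYP-D3(BJ)/def2-SVP, and the result estimates its reaction energy at ωB97M-V/def2-TZVP; the margin is 0.7 kcal/mol (how far the span above reaches from its median); the margin is on the shift between the two levels alone, not on how accurate either level is. Worked on this step, -33.6 kcal/mol less 3.1 kcal/mol makes -36.7 kcal/mol; at ωB97M-V/def2-TZVP the calculation gives -36.9 kcal/mol; the difference, 0.2 kcal/mol, is inside the margin.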